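The forecaster saw only the drawn structures, the list of bonds that change, and the method to be used. It saw no energy, no optimised geometry, no bond order. What can be read off the drawing is this. The starting material `C/[C:4]([NH2:5])=[C:9](/C)[CH2:6]O` carries an amino group on C4, a double bond between C4 and C9, and on C9 a carbon, C6, that bears a hydroxyl group and the hydrogen H6. With labels the step reads `C/[C:4](=[C:9](/C)[CH2:6]O)[NH2:5]>>[H]/[N:5]=[C:4](C)/[C:9](C)=[CH:6]/O.[H][H]`. N5-H5 breaks, C6-H6 breaks, and H5-H6 forms as the bond of the departing hydrogen molecule. In the drawing C4-C9 drops to a single bond, C4-N5 rises to a double bond and C6-C9 rises to a double bond. The reacting atoms form a ring of six at the transition state.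

The forecaster reasoned that a loss of hydrogen through such a ring should be demanding, because two firm bonds to hydrogen would have to give way while the bond between the two hydrogens was only partly made. It thought that the nitrogen and the hydroxyl group might help somewhat through conjugation in the product, and that the hydrogen on nitrogen would leave in a proton-like way toward a hydride-like hydrogen on carbon. The forecaster judged that trading two such bonds for a hydrogen molecule and a pi bond should cost energy, so it expected a transition state on the product side. The barrier was guessed on these grounds. For the geometry the forecaster expected the bond between the hydrogens to be close to its final length, and it expected the bond from nitrogen to hydrogen to be strongly stretched.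

Now the geometry of the optimised saddle point, which has a single imaginary frequency of 1607i cm-1. The new bond comes out with H5-H6 at 1.18 Å at the transition state, against H5-H6 at 0.76 Å at the product end of the path. The blind forecast of 0.92 Å for H5-H6 at the transition state was 0.26 Å too short. On the nitrogen side the structure starts with N5-H5 at 1.01 Å at the reactant end of the path, and the saddle point has N5-H5 at 1.22 Å at the transition state. For this second distance, the forecast of 1.45 Å for N5-H5 was 0.23 Å too long. The third bond of the set goes from C6-H6 at 1.11 Å at the reactant end of the path to C6-H6 at 1.68 Å at the transition state.

How far has each bond come at that point? A word on the bookkeeping: the charges are IAO charges and the bond orders are of Wiberg's kind, in the IAO basis, at B3LYP-D3(BJ)/def2-SVP. Bond by bond, C6-H6 has made 61% of its change in bond order at the transition state, while N5-H5 has made 38% of its change in bond order. For the hydrogen molecule in the making, H5-H6 has made 34% of its change in bond order. Over the set, on average the three forming and breaking bonds stand at 44% of their change in bond order. On where the saddle point lies along the way, the blind forecast that the transition state would be late does not hold: the transition state is central.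

The hydrogens can also be followed by their charges. The calculation has H6 with a charge of 0.10 e at the reactant end of the path and H6 with a charge of -0.18 e at the transition state. Its partner shows H5 with a charge of 0.25 e at the reactant end of the path and H5 with a charge of 0.15 e at the transition state.

That leaves the energies, and their convention comes with them: barriers are counted from the minimum at the reactant end of the path; unless something else is named they are given in electronic energy, in the gas phase, at ωB97M-V/def2-TZVP//B3LYP-D3(BJ)/def2-SVP. From one end of the path to the other the calculation gives a 22.7 kcal/mol reaction energy in electronic energy between the minima at the two ends of the path at ωB97M-V/def2-TZVP//B3LYP-D3(BJ)/def2-SVP in the gas phase. The climb to the saddle point comes out as a barrier of 81.7 kcal/mol in electronic energy above the minimum at the reactant end of the path at ωB97M-V/def2-TZVP//B3LYP-D3(BJ)/def2-SVP in the gas phase. Set against that figure, the blind forecast of 52.0 kcal/mol for the barrier in electronic energy above the minimum at the reactant end of the path at ωB97M-V/def2-TZVP//B3LYP-D3(BJ)/def2-SVP in the gas phase was 29.7 kcal/mol too low.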